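A: Take the structures: `c1c(ccc(c1)F)CC1CCN(CC1)C(c1[c:9](cc2n(C)nc(c2c1)C(=O)C(=O)N(C)C)[Cl:5])=O.c1c[n-:4]nc1>>c1c(ccc(c1)F)CC1CCN(CC1)C(c1cc2c(nn(c2c[c:9]1-[n:4]1nccc1)C)C(=O)C(N(C)C)=O)=O.[Cl-:5]`. The forecaster judged the ring moderately activated.

B: What kind of step is drawn?

A: As drawn, the step is an attack by an anion at an aromatic carbon that carries a halogen.

B: And the grounds for that judgement of the ring?

A: The forecaster reasoned that the carboxamide next to C9 could take up some negative charge. It thought that charge from attack at C9 could also reach the imine-like nitrogen and, mistakenly, the acyl groups of the ketoamide, which is cross-conjugated and cannot take that charge by resonance.

B: Anything pulling the other way?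

A: The forecaster argued that the methylated nitrogen would donate into the ring. It judged the pyrazolide a weak nucleophile.

B: What about the chlorine?

A: The forecaster reasoned that chloride would be a good leaving group here. Any addition intermediate should be shallow, so the forecaster expected a single transition state. That structure should have a puckered C9, with C9-N4 substantially formed and C9-Cl5 clearly stretched but unbroken.

B: And the height of the step?

A: The forecaster reasoned that a weak nucleophile and moderate activation would keep the barrier up. Following its mistaken premise about the ketoamide, it expected delocalisation of charge into the acyl groups to pull the barrier down again.

B: Now the calculation. What does the reactant show for C9-Cl5?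

A: The reactant has C9-Cl5 at 1.73 Å at the path's reactant end.

B: And the new bond at the transition state?

A: The computed structure has a C9-N4 separation of 1.87 Å at the saddle point. The forecast of 1.85 Å for C9-N4 turned out 0.02 Å too short.

B: C9-Cl5 in that same structure?

A: The saddle point shows a C9-Cl5 separation of 1.78 Å in the transition state. The forecast of 2.15 Å for C9-Cl5 turned out 0.37 Å too long.

B: And the new bond in the product?

A: The product has C9-N4 of length 1.42 Å at the path's product end. Bonding comes next. Wiberg bond orders and charges come from GFN2-xTB. The saddle point shows C9-N4 with a bond order of 0.47 at the transition state, beside C9-Cl5 with a bond order of 0.93.

B: Now the energies. What convention do they carry?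

A: Barriers start from the partners' complex, as gas-phase electronic energy. The neural network potential OrbMol v2 provided the energies and coordinates.

B: How do the two sides of the step stand?

A: The calculation reports a reaction energy of -35.3 kcal/mol from the first minimum to the last, where the products remain together as one complex.

B: And the climb to the saddle point?

A: This step has a barrier that comes to 19.4 kcal/mol. The blind guess of 19.0 kcal/mol for the barrier turned out 0.4 kcal/mol too low. The start is one located arrangement of the partners, in one conformer, which need not be the lowest. The potential approximates ωB97M-V with def2-TZVPD. To match DFT on like steps, the energy of the saddle point was lowered by three tenths of a kcal/mol.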